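`CC(C)(C)OC(C)(C)[CH:6]=[O+:8][BH3-:5]`

Boron B5 sits on oxygen O8 and carries three hydrogens, one of them H5. O8 is doubly bonded to C6, and C6 bears one hydrogen and a quaternary carbon with two methyl groups and a tert-butoxy group. As drawn, B5 is formally negative and O8 formally positive. The step under study is `CC(C)(C)OC(C)(C)[CH:6]=[O+:8][BH3-:5]>>CC(C)(C)OC(C)(C)[CH2:6][O:8][BH2:5]`.

The step drawn here, read from left to right, is a hydride shift from boron to carbon in the Lewis adduct of a borane and a carbonyl compound.

Which bonds change? The H5-C6 bond forms and the B5-H5 bond breaks. The C6-O8 double bond drops to a single bond. The product carries no formal charges.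

How high should the climb be, judged from the structures alone? The forecaster reasoned that the charge on O8 would make C6 strongly electrophilic. It reasoned that H5 would travel only a short distance, and that this would keep the barrier down. The swing of H5 from B5 onto C6 should still cost some energy. The forecaster thought the tert-butoxy neighbour might push the barrier up slightly.

And the energy of the whole step? The forecaster expected it to run downhill. It reasoned that a weak dative link between boron and oxygen would give way to a covalent bond with oxygen donating into boron. It thought the new carbon-hydrogen bond and the discharge of the charge-separated reactant would outweigh the lost carbonyl pi bond.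

Barriers are counted from the reactant at its lowest located minimum; unless something else is named they are given in electronic energy, in the gas phase, at ωB97M-V/def2-TZVP//B3LYP-D3(BJ)/def2-SVP. For the saddle point of this step, the calculation arrives at a barrier of 15.5 kcal/mol in electronic energy above the reactant at its lowest located minimum at ωB97M-V/def2-TZVP//B3LYP-D3(BJ)/def2-SVP in the gas phase. The blind forecast of 13.0 kcal/mol for the barrier in electronic energy above the reactant at its lowest located minimum at ωB97M-V/def2-TZVP//B3LYP-D3(BJ)/def2-SVP in the gas phase was 2.5 kcal/mol too low.

How does that figure depend on the kind of energy quoted? Counting zero-point motion gives a barrier of 14.7 kcal/mol in electronic energy with zero-point energy above the reactant at its lowest located minimum at ωB97M-V/def2-TZVP//B3LYP-D3(BJ)/def2-SVP in the gas phase. The enthalpy of activation is the heat content of the saddle point minus that of the reactant, with zero-point and thermal energy included and no entropy term. On that footing the calculation has a barrier of 14.3 kcal/mol in enthalpy above the reactant at its lowest located minimum at ωB97M-V/def2-TZVP//B3LYP-D3(BJ)/def2-SVP in the gas phase. Free energy comes next, with a barrier of 15.3 kcal/mol in free energy (harmonic, 1 atm) above the reactant at its lowest located minimum at ωB97M-V/def2-TZVP//B3LYP-D3(BJ)/def2-SVP in the gas phase. Grimme's treatment of the low modes gives a barrier of 15.2 kcal/mol in free energy (low modes after Grimme, 1 atm) above the reactant at its lowest located minimum at ωB97M-V/def2-TZVP//B3LYP-D3(BJ)/def2-SVP in the gas phase. The other standard state leaves a barrier of 15.2 kcal/mol in free energy (low modes after Grimme, 1 M) above the reactant at its lowest located minimum at ωB97M-V/def2-TZVP//B3LYP-D3(BJ)/def2-SVP in the gas phase.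

Where does the step lead? The path ends at a -34.2 kcal/mol reaction energy in electronic energy between the minima at the two ends of the path at ωB97M-V/def2-TZVP//B3LYP-D3(BJ)/def2-SVP in the gas phase. The calculation also holds a -34.3 kcal/mol reaction energy in electronic energy between the minima at the two ends of the path at B3LYP-D3(BJ)/def2-SVP in the gas phase. The two sides as free molecules show a -37.1 kcal/mol reaction energy in electronic energy between the separate, relaxed molecules of the two sides at ωB97M-V/def2-TZVP//B3LYP-D3(BJ)/def2-SVP in the gas phase. The blind forecast of -37.0 kcal/mol for the reaction energy in electronic energy between the separate, relaxed molecules of the two sides at ωB97M-V/def2-TZVP//B3LYP-D3(BJ)/def2-SVP in the gas phase was 0.1 kcal/mol too high, which counts as a hit.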